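The bonds to be made in `[Cl:6][C:7][Cl:2].COC(=O)C[C:9]#[CH:8]>>COC(=O)C[C:9]1=[CH:8][C@@:7]1([Cl:6])[Cl:2]` are C7-C8 and C7-C9. The step drawn here, read from left to right, is an addition of a singlet carbene to an alkyne (a cyclopropene forms). The left side shows two molecules. The carbene `[Cl:6][C:7][Cl:2]` is dichlorocarbene, a neutral carbon C7 drawn with two bonds, one to Cl6 and one to Cl2. The alkyne `[CH:8]#[C:9]CC(=O)OC` is a methyl ester, and its carbon-carbon triple bond joins C8 to C9. C8 is the terminal alkyne carbon and bears a hydrogen atom. C9 is the internal alkyne carbon and bears a methylene group, which links it to the ester carbonyl carbon. The right side shows one molecule, `COC(=O)C[C:9]1=[CH:8][C:7]1([Cl:6])[Cl:2]`, in which a three-membered ring with one carbon-carbon double bond carries a methylene group and, through that group, the methyl ester. Within that molecule, C7 is bonded to C8 and to C9, and it has four bonds where the carbene has two. No bond is lost outright between the two sides, and every atom of the left side stands in the one molecule on the right. C8-C9 is drawn as a triple bond on the left and as a double bond on the right. Geometries, harmonic frequencies and energies are all computed at B3LYP-D3(BJ)/def2-SVP in the gas phase; the two reaction energies told here are taken between the separate, relaxed molecules of the two sides, as the product side's energy less the reactant side's; in this class two molecules become one. This step's reaction energy: -73.2 kcal/mol in electronic energy, -69.6 kcal/mol with zero-point energy; the correction is +3.6 kcal/mol. Every vibration keeps some energy even at absolute zero, its zero-point energy; one molecule made from two has more vibrations than the two had together. Over 22,029 computed steps of every class in which two molecules become one (up to 28 non-hydrogen atoms), +4.5 kcal/mol is the median correction, and from +3.4 kcal/mol to +5.6 kcal/mol lie four in five; for a step whose class is not counted, that gives: electronic reaction energy plus 4.5 kcal/mol, margin 1.1 kcal/mol. That margin comes from the classes counted, most of them cycloadditions, and holds less often outside them. Counting this class alone, 239 steps give a median correction of +3.7 kcal/mol, four in five between +3.4 kcal/mol and +3.9 kcal/mol; the step told here stands inside that range. To estimate the reaction energy with zero-point energy of a further step of this class, add 3.7 kcal/mol to its electronic reaction energy and allow 0.3 kcal/mol, as far as that range reaches from the median; both margins are on the correction between the two kinds of energy, neither on the level's own error. Worked on this step, the rule by the count of molecules gives -68.7 kcal/mol; computed: -69.6 kcal/mol; 0.9 kcal/mol apart, inside the count's margin of 1.1 kcal/mol. The class's rule on this step: -73.2 kcal/mol plus 3.7 kcal/mol gives -69.5 kcal/mol, 0.1 kcal/mol from the computed -69.6 kcal/mol, inside the class's margin of 0.3 kcal/mol; the nearer estimate is the class's.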